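Which bonds change when this azide meets this alkyne, and how much does the barrier depend on the method of calculation?

Start with the groups at the reacting atoms, as drawn in `C[N:6]=[N+:3]=[N-:4].C[C:8]#[C:5]c1cc(F)cc(F)c1>>C[n:6]1[n:3][n:4][c:8](C)[c:5]1-c1cc(F)cc(F)c1`. The step drawn here, read from left to right, is a 1,3-dipolar cycloaddition of an azide to an alkyne.

The azide, `C[N:6]=[N+:3]=[N-:4]`, is a chain of three nitrogen atoms. N6 carries a methyl group and is double-bonded to the central N3, which has a formal positive charge. N3 is double-bonded in turn to the terminal N4, which has a formal negative charge and carries no substituent. The alkyne, `C[C:8]#[C:5]c1cc(F)cc(F)c1`, has a substituent at each end of its triple bond: C8 carries a methyl group, and C5 carries a phenyl ring with fluorine atoms at both meta positions.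

Two bonds form, and the drawing fixes which ends meet. The new bond N6-C5 joins the methyl-bearing nitrogen to the aryl-bearing carbon. The new bond N4-C8 joins the terminal nitrogen to the methyl-bearing carbon. The product, `C[n:6]1[n:3][n:4][c:8](C)[c:5]1-c1cc(F)cc(F)c1`, holds a new five-membered triazole ring made of N6, N3, N4, C8 and C5, and the formal charges of the azide are gone. In this ring the aryl group on C5 and the methyl group on N6 stand on adjacent atoms, and the methyl group on C8 stands next to N4.

On geometries from B3LYP-D3(BJ)/def2-SVP throughout: electronic energies in the gas phase, with barriers from the complex of the two partners. 21.6 kcal/mol at B3LYP-D3(BJ)/def2-SVP, 24.8 kcal/mol at ωB97M-V/def2-TZVP: this step's barrier moves by +3.2 kcal/mol between the two. The class's own record, 34 steps computed alike: a median move of +3.9 kcal/mol, eight of ten from +3.1 kcal/mol to +5.0 kcal/mol: this step lies inside that span. For a next step computed alike expect the barrier at ωB97M-V/def2-TZVP within 1.1 kcal/mol of its barrier at B3LYP-D3(BJ)/def2-SVP plus the class's median: the sum lay that near in eight of ten or more of the steps counted. With nothing added this step's barriers at B3LYP-D3(BJ)/def2-SVP and at ωB97M-V/def2-TZVP lie 3.2 kcal/mol apart; the sum with the median, 25.5 kcal/mol, is 0.7 kcal/mol off, within the allowance. The 34 steps counted include this step.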